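`CC(=O)N(C)[C:5](=[CH2:6])[N-:2][N+:9]#[C:1]c1ccccc1`

How high is the barrier for closing this ring, and does that number depend on the level of theory?

The bond to make is C1-C6 in `CC(=O)N(C)[C:5](=[CH2:6])[N-:2][N+:9]#[C:1]c1ccccc1>>CC(=O)N(C)[C:5]1=[N:2][N:9]=[C:1](c2ccccc2)[CH2:6]1`, and no bond breaks outright. In the same step, N2-C5 rises to a double bond, C5-C6 drops to a single bond, and C1-N9 drops to a double bond. Let us read the reactant slowly. C5 bears the amide nitrogen and the methylene end C6. N2 carries the negative formal charge, N9 carries the positive one, and C1 bears the phenyl group. The atoms C6, C5, N2, N9 and C1 form an open chain, so joining its two ends closes a five-membered ring, and the drawn product has no formal charges left. As drawn, from left to right, this step is a 1,5-electrocyclisation of an N-vinyl nitrile imine.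

Two things are open. How high is the barrier on the way to that ring? And how far does the number differ from level to level? The saddle point and the minima on both sides were optimised at B3LYP-D3(BJ)/def2-SVP, and every other level here is a single point on those geometries. Before any energy, one convention: energies are given in electronic energy at B3LYP-D3(BJ)/def2-SVP in the gas phase, unless something else is named, and a barrier is counted from the reactant at its lowest located minimum.

Our starting figure for the ring closure is a barrier of 16.9 kcal/mol in electronic energy above the reactant at its lowest located minimum at B3LYP-D3(BJ)/def2-SVP in the gas phase. Now take one change at a time. A change of basis set alone brings a barrier of 14.9 kcal/mol in electronic energy above the reactant at its lowest located minimum at B3LYP-D3(BJ)/6-31G(d)//B3LYP-D3(BJ)/def2-SVP in the gas phase. A change of functional on that basis set brings a barrier of 16.8 kcal/mol in electronic energy above the reactant at its lowest located minimum at M06-2X/6-31G(d)//B3LYP-D3(BJ)/def2-SVP in the gas phase. The remaining single point, with a new functional and a new basis set, brings a barrier of 14.8 kcal/mol in electronic energy above the reactant at its lowest located minimum at PBE0-D3(BJ)/def2-TZVP//B3LYP-D3(BJ)/def2-SVP in the gas phase.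

Now the two ends of the step, the open-chain reactant and the ring product. For this pair the calculation starts with a reaction energy in electronic energy between the separate, relaxed molecules of the two sides at B3LYP-D3(BJ)/def2-SVP in the gas phase that comes to -43.4 kcal/mol. The change of basis set brings a reaction energy in electronic energy between the separate, relaxed molecules of the two sides at B3LYP-D3(BJ)/6-31G(d)//B3LYP-D3(BJ)/def2-SVP in the gas phase that comes to -46.9 kcal/mol. The change of functional on that basis set brings a reaction energy in electronic energy between the separate, relaxed molecules of the two sides at M06-2X/6-31G(d)//B3LYP-D3(BJ)/def2-SVP in the gas phase that comes to -52.2 kcal/mol. The remaining single point brings a reaction energy in electronic energy between the separate, relaxed molecules of the two sides at PBE0-D3(BJ)/def2-TZVP//B3LYP-D3(BJ)/def2-SVP in the gas phase that comes to -49.6 kcal/mol.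

So how far does each barrier stand from our starting figure? Take the levels in the same order. For the change of basis set, in electronic energy in the gas phase, the change from B3LYP-D3(BJ)/def2-SVP to B3LYP-D3(BJ)/6-31G(d)//B3LYP-D3(BJ)/def2-SVP lowers the barrier, counted from the reactant at its lowest located minimum, by 2.0 kcal/mol. For the change of functional on that basis set, in electronic energy in the gas phase, the change from B3LYP-D3(BJ)/def2-SVP to M06-2X/6-31G(d)//B3LYP-D3(BJ)/def2-SVP moves the barrier, counted from the reactant at its lowest located minimum, by 0.1 kcal/mol, which counts as about the same. For the remaining single point, in electronic energy in the gas phase, the change from B3LYP-D3(BJ)/def2-SVP to PBE0-D3(BJ)/def2-TZVP//B3LYP-D3(BJ)/def2-SVP lowers the barrier, counted from the reactant at its lowest located minimum, by 2.1 kcal/mol.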